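`C#C[C:1]#[C:3][C@@H:2]1[O:4][CH2:5]1>>C#C[C:1]1=[C:3]=[CH:2][O:4][CH2:5]1`

As drawn, the reactant is an epoxide, a three-membered ring of two carbons and one oxygen, whose substituted ring carbon carries a chain of two conjugated triple bonds ending in a terminal alkyne. The product is a five-membered ring that holds the oxygen, a methylene group and two cumulated double bonds, with the terminal alkyne still attached outside the ring. To get from one drawing to the other, C2-C5 breaks and C1-C5 forms.

Reactant end of the path, transition state, product end: in that order, the labelled atoms' IAO charges, at B3LYP-D3(BJ)/def2-SVP, in e: C5 -0.05, -0.07, -0.07; C2 0.06, 0.23, 0.18; C3 -0.02, -0.24, -0.41; C1 -0.04, -0.01, 0.04; O4 -0.38, -0.35, -0.26.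

C3 is the alkyne carbon bonded directly to the epoxide ring, and in the product it is the central carbon of the cumulated double bonds. In the calculation, on the way to the transition state C3 has become more negative by 0.22 e: the largest such shift among the labelled atoms.

C2 is the epoxide carbon that bears the chain; it stands between C3 and the ring oxygen O4 on both sides of the reaction. According to the computed charges, the largest shift toward positive charge among the labelled atoms on the way to the transition state is C2's: 0.17 e.

In the same order, the Wiberg orders (IAO basis, at B3LYP-D3(BJ)/def2-SVP) of the bonds that change: C1-C5 0.04, 0.38, 0.99; C2-C5 0.96, 0.38, 0.01; C2-O4 0.92, 0.94, 1.23; C1-C3 2.60, 1.74, 1.49. As drawn, C2-C3 also changes, from a single to a double bond.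

C2-C5 is the carbon-carbon bond of the epoxide, and C1-C5 joins the methylene carbon to the alkyne carbon that carries the terminal ethynyl group. At the saddle point, among the bonds that form or break the one furthest along at the transition state is C2-C5, which breaks, at 61% of its change in bond order; the one least far along is C1-C5, which forms, at 35%.

The synchronicity at the transition state is 0.73: it is counted only over the bonds that form or break (C1-C5 and C2-C5), not over those that only change their order, and 1 would mean that all of them have gone through the same share of their change in bond order.

C3 lies in the chain between C1 and C2, one atom away from each end that the methylene carbon C5 leaves or reaches. As for the place of the charged atoms, neither C2-C5 nor C1-C5 ends at C3; C2-C5, the bond that has come furthest, has C2 at one end.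

For the passage of the methylene group from the epoxide carbon to the alkyne carbon, the calculation gives a barrier of 77.9 kcal/mol in electronic energy above the minimum at the reactant end of the path at ωB97M-V/def2-TZVP//B3LYP-D3(BJ)/def2-SVP in the gas phase.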